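A: Start with what is drawn: `C[C@H:3]1[CH:5]=[C:7](c2ccncc2)[O:2]1>>C/[CH:3]=[CH:5]/[C:7](c1ccncc1)=[O:2]`. On the left stands a ring of four atoms, one oxygen and three carbons.

B: What sits on the ring atoms?

A: C3 carries a methyl group and one hydrogen, and it is the stereocentre of the drawing. C5 carries one hydrogen. C7 carries a pyridine ring, attached at the carbon across from the ring nitrogen. O2 bridges C3 and C7, and the double bond of the ring is drawn between C5 and C7.

B: And on the right?

A: An open chain. The methyl group stands on C3, then comes a double bond from C3 to C5, then C7, now a ketone carbon with O2 doubly bonded to it.

B: Do the methyl group or the pyridine ring take part in the bonds that change?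

A: Neither of them does in the drawing. The methyl group stays on C3 and the pyridine ring stays on C7.

B: Which bonds change, then?

A: O2-C3 breaks, and the ring opens with it. O2-C7 rises to a double bond. C5-C3 rises to a double bond. C7-C5 drops to a single bond. As drawn, one bond breaks and none forms.

A: The step drawn here, read from left to right, is a four-electron ring opening of a 2H-oxete.

B: What is open, then? Where on the path does the transition state lie, how high does it stand, and how much of the breaking bond is left on the far side of it?

A: O2-C3 is the one bond that breaks. That is the bond to follow along the path.

B: In which terms do we follow it?

A: Energies are given in electronic energy at B3LYP-D3(BJ)/def2-SVP in the gas phase, unless something else is named, and a barrier is counted from the minimum at the reactant end of the path. By bond order is meant the Wiberg bond order in the IAO basis, by charge the IAO charge.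

B: Where do O2 and C3 stand at a point on the climb, and what is the energy there?

A: At 5% of the stretch of the path in which the bonds change the electronic energy at B3LYP-D3(BJ)/def2-SVP in the gas phase is 12.6 kcal/mol above the minimum at the reactant end of the path, with O2-C3 at 1.64 Å (bond order 0.83).

B: Now the saddle point. Where does it lie?

A: The transition state lies at 52% of the stretch of the path in which the bonds change. Judged by how far the bond changes have come, the transition state is central.

B: Does anything interrupt the path, or is there a single stretch of change from the ring to the open chain?

A: The path runs in one stage.

B: How high is the saddle point?

A: For the saddle point the calculation gives a barrier of 23.2 kcal/mol in electronic energy above the minimum at the reactant end of the path at B3LYP-D3(BJ)/def2-SVP in the gas phase. Beside it stands a barrier of 25.8 kcal/mol in electronic energy above the minimum at the reactant end of the path at ωB97M-V/def2-TZVP//B3LYP-D3(BJ)/def2-SVP in the gas phase.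

B: Past the saddle point, how much of O2-C3 remains, and what is the energy there?

A: At 74% of the stretch of the path in which the bonds change the electronic energy at B3LYP-D3(BJ)/def2-SVP in the gas phase is 19.3 kcal/mol above the minimum at the reactant end of the path, with O2-C3 at 2.12 Å (bond order 0.26). The point at 74% of that stretch is not the path's end: its energy stands 44.9 kcal/mol above the minimum at the product end of the path. The step has a reaction energy in electronic energy between the minima at the two ends of the path at B3LYP-D3(BJ)/def2-SVP in the gas phase that comes to -25.6 kcal/mol.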